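Student: What would one guess for this rearrangement from the drawing alone, and how high does the barrier come out once the calculation has been done?

Tutor: Let us begin with the forecast. On seeing `C/[CH:9]=[CH:5]\[CH2:2][O:4]/[CH:3]=[CH:6]/c1cccnc1` beside `C[C@H:9]([CH:5]=[CH2:2])[C@@H:6](c1cccnc1)[CH:3]=[O:4]`, the forecaster thought of a sigmatropic shift of an allyl vinyl ether. It pictured the six atoms C9, C5, C2, O4, C3 and C6 as one closed array in a chair.

You can read the bookkeeping off the drawing yourself. O4-C2 breaks and C6-C9 forms. C3-O4 rises to a double bond, which gives the aldehyde. C2-C5 rises to a double bond, which gives the vinyl end. C6-C3 drops to a single bond, and C5-C9 drops to a single bond. The pyridyl ring stands on C6 and a methyl group stands on C9.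

Now the reasoning about the barrier. The forecaster reasoned that the pyridyl ring would give up part of its conjugation with the enol ether as C6 pyramidalizes. It thought that the same ring could stabilise developing radical or anionic character at that terminus, so that on balance the barrier should go down slightly. The forecaster expected the cis methyl group on C9 to push the barrier up slightly. It reasoned that the two effects would oppose each other, so that a value typical of this kind of rearrangement should remain.

On the lengths, the forecaster argued that the pyridine ring should help the carbon-oxygen bond to be more broken than the carbon-carbon bond is made. From that it guessed a distance for each of the two bonds at the saddle point.

On the look of the saddle point, the forecaster reasoned that making the aldehyde should release much energy, which should move the transition state toward the reactant side. It judged that both bonds would all the same be partly changed, and its guess was a central transition state.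

That is the whole forecast. Next comes the optimised saddle point, a chair in which the reacting atoms form a ring of six atoms, with a single imaginary frequency of 348i cm-1.

Start with the bond that closes. The chair has C6-C9 measuring 2.47 Å at the transition state, against C6-C9 measuring 1.57 Å at the product end of the path. The blind forecast of 2.25 Å for C6-C9 at the transition state came out 0.22 Å too short.

The ether bond comes next. The starting ether has O4-C2 measuring 1.43 Å at the reactant end of the path, and the stretched bond appears as O4-C2 measuring 2.02 Å at the transition state. On this distance, the forecast of 1.97 Å for O4-C2 came out 0.05 Å too short, which counts as a hit.

Lengths alone do not tell how much bonding is left, and for that we need a convention: by bond order is meant the Wiberg bond order in the IAO basis, by charge the IAO charge, at B3LYP-D3(BJ)/def2-SVP. In these terms the saddle point shows C6-C9 with a bond order of 0.24 at the transition state and O4-C2 with a bond order of 0.35. Put as progress, C6-C9 has covered 26% of the way to its product bond order, while O4-C2 has covered 62% of the way to its product bond order. The four bonds that only change their order appear as C3-O4 with a bond order of 1.46, C2-C5 with a bond order of 1.43 and C6-C3 with a bond order of 1.42, along with C5-C9 with a bond order of 1.50. On average the two forming and breaking bonds stand at 44% of their change in bond order. As to where the saddle point lies along the path, the blind forecast that the transition state would be central holds: this is a central transition state.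

The energies remain, and they need their convention too: what follows is electronic energy at ωB97X-D/def2-TZVP on geometries from B3LYP-D3(BJ)/def2-SVP in the gas phase wherever nothing else is named, with each barrier counted from the minimum at the reactant end of the path. Between the two minima the calculation finds a reaction energy in electronic energy between the minima at the two ends of the path at ωB97X-D/def2-TZVP//B3LYP-D3(BJ)/def2-SVP in the gas phase that comes to -11.7 kcal/mol. The climb to the chair is a barrier in electronic energy above the minimum at the reactant end of the path at ωB97X-D/def2-TZVP//B3LYP-D3(BJ)/def2-SVP in the gas phase that comes to 30.3 kcal/mol. The blind forecast of 27.0 kcal/mol for the barrier in electronic energy above the minimum at the reactant end of the path at ωB97X-D/def2-TZVP//B3LYP-D3(BJ)/def2-SVP in the gas phase came out 3.3 kcal/mol too low.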